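Student: What exactly changes between the two sides of this step, atom by atom?

Tutor: Start with the groups on the reacting atoms in `C/[N:9]=[C:2](\C)[O:8][c:3]1cccc(-c2ccco2)c1>>C[N:9]([C:2](C)=[O:8])[c:3]1cccc(-c2ccco2)c1`. As drawn, from left to right, this step is a Chapman rearrangement. The left side is one neutral molecule with four reacting atoms in a row: C3, O8, C2 and N9. C3 is a carbon of a benzene ring, and that ring also carries a furyl group meta to C3. O8 is joined by single bonds to C3 and to C2. C2 carries a methyl group and is joined to N9 by a double bond. N9 carries a methyl group of its own.

The right side is also one neutral molecule, a tertiary amide and an isomer of the left side. Here N9 is bonded to three carbons: its methyl carbon, C2 and the ring carbon C3. C2 is now the carbonyl carbon of an acetyl group, and O8 is its carbonyl oxygen.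

Now the bonds, one at a time. On the product side C3-N9 is the new bond, joining the ring carbon to nitrogen. C3-O8 breaks, leaving that oxygen with C2 as its one partner. O8-C2 rises to a double bond. C2-N9 drops to a single bond. No atom on either side bears a formal charge.

The geometries, the harmonic frequencies and the energies all come from one level, B3LYP-D3(BJ)/def2-SVP in the gas phase; both reaction energies are differences between the reactant and the product, each at its lowest located minimum, product side less reactant side; throughout this class one molecule becomes another. The electronic reaction energy of this step, -21.3 kcal/mol, becomes -20.8 kcal/mol with zero-point energy: the correction amounts to +0.5 kcal/mol. Zero-point energy is what vibrations hold even at absolute zero; as many molecules leave as entered, and what changes is how stiff the vibrations are. Taking every class together, over 14,077 computed steps in which one molecule becomes another, none larger than 26 non-hydrogen atoms, the median correction is 0.0 kcal/mol, four in five from -0.9 kcal/mol to +1.8 kcal/mol; without a class to go by, the estimate is the electronic reaction energy itself, give or take 1.8 kcal/mol. Set apart as this class, 151 counted steps show a median correction of +0.6 kcal/mol, with +0.3 kcal/mol to +0.8 kcal/mol for four in five; this step's own correction lies inside that range. The reaction energy with zero-point energy of a further step of this class is estimated by its electronic reaction energy plus 0.6 kcal/mol, the margin being 0.3 kcal/mol, as far as that range reaches from the median; both margins are on the correction between the two kinds of energy, neither on the level's own error. Worked on this step, the rule by the count of molecules keeps -21.3 kcal/mol; computed: -20.8 kcal/mol; 0.5 kcal/mol apart, inside the count's margin of 1.8 kcal/mol. With the class's median instead, -21.3 kcal/mol plus 0.6 kcal/mol makes -20.7 kcal/mol, 0.1 kcal/mol away from the computed -20.8 kcal/mol, inside the class's margin of 0.3 kcal/mol; on this step the class's rule is the closer of the two.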